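`CCC(=O)[C:1]#[N+:5][S-:8].Fc1cccc([CH:4]=[O:9])c1`

In the first partner the carbon C1 of the nitrile sulfide carries a propanoyl group, which places a ketone carbonyl directly next to a reacting atom. N5 joins C1 to S8, with the formal positive charge on N5 and the formal negative charge on S8. In the second partner the aldehyde carbon C4 is double-bonded to O9 and carries a hydrogen and an aromatic ring, whose fluorine stands meta to the aldehyde group. The reaction as drawn is `CCC(=O)[C:1]#[N+:5][S-:8].Fc1cccc([CH:4]=[O:9])c1>>CCC(=O)[C:1]1=[N:5][S:8][O:9][C@@H:4]1c1cccc(F)c1`. Two bonds form, C1-C4 and S8-O9. The product holds a five-membered ring. C1-N5 is drawn triple on the left and double on the right, and C4-O9 drops to a single bond. The step drawn here, read from left to right, is a 1,3-dipolar cycloaddition of a nitrile sulfide to a carbonyl group. This way round is one of two ways in which these two partners could add; calculation alone does not settle which way such partners take in an experiment.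

How high is the barrier of this one saddle point? In which kind of energy is it quoted, and from which zero is it counted? Here, what follows is electronic energy at ωB97M-V/def2-TZVP on geometries from B3LYP-D3(BJ)/def2-SVP in the gas phase, with each barrier counted from the separated molecules, wherever nothing else is named. The calculation finds a barrier of 14.6 kcal/mol at ωB97M-V/def2-TZVP//B3LYP-D3(BJ)/def2-SVP in the gas phase, in electronic energy, above the separated molecules. The next rung on the ladder of energies carries a barrier of 15.6 kcal/mol at ωB97M-V/def2-TZVP//B3LYP-D3(BJ)/def2-SVP in the gas phase, in electronic energy with zero-point energy, above the separated molecules. Enthalpy brings a barrier of 15.1 kcal/mol at ωB97M-V/def2-TZVP//B3LYP-D3(BJ)/def2-SVP in the gas phase, in enthalpy, above the separated molecules. The free energy comes next, with a barrier of 28.9 kcal/mol at ωB97M-V/def2-TZVP//B3LYP-D3(BJ)/def2-SVP in the gas phase, in free energy (harmonic, 1 atm), above the separated molecules. A new treatment of the low modes gives a barrier of 30.0 kcal/mol at ωB97M-V/def2-TZVP//B3LYP-D3(BJ)/def2-SVP in the gas phase, in free energy (low modes after Grimme, 1 atm), above the separated molecules. The standard state of a free energy names the concentration or pressure to which each species is referred. The second standard state gives a barrier of 27.0 kcal/mol at ωB97M-V/def2-TZVP//B3LYP-D3(BJ)/def2-SVP in the gas phase, in free energy (harmonic, 1 M), above the separated molecules. With the low modes treated after Grimme, the saddle point has a barrier of 28.1 kcal/mol at ωB97M-V/def2-TZVP//B3LYP-D3(BJ)/def2-SVP in the gas phase, in free energy (low modes after Grimme, 1 M), above the separated molecules.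

From where else can the count begin? The step also has a barrier of 20.3 kcal/mol at ωB97M-V/def2-TZVP//B3LYP-D3(BJ)/def2-SVP in the gas phase, in electronic energy, above the complex of the two partners. The same starting point gives a barrier of 23.4 kcal/mol at ωB97M-V/def2-TZVP//B3LYP-D3(BJ)/def2-SVP in the gas phase, in free energy (harmonic, 1 atm), above the complex of the two partners. Counted from the complex of the two partners the barrier in electronic energy at B3LYP-D3(BJ)/def2-SVP in the gas phase is 8.0 kcal/mol higher than counted from the separated molecules. Keep basis-set superposition in mind: with a double-zeta basis, partners that sit close use each other's basis functions, so the complex and the saddle point both come out a few kcal/mol too low relative to the separated molecules.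

Where does the step lead? The step carries a -23.3 kcal/mol reaction energy at ωB97M-V/def2-TZVP//B3LYP-D3(BJ)/def2-SVP in the gas phase, in electronic energy, between the minima at the two ends of the path. The calculation also yields a -8.4 kcal/mol reaction energy at B3LYP-D3(BJ)/def2-SVP in the gas phase, in electronic energy, between the minima at the two ends of the path.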